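`O=[C:7]([CH:2]=[N+:3]=[N-:1])[CH2:4]Cc1cccc(Cl)c1`

Which bonds change in the step below, and how high is its barrier?

Read from the structures, the carbonyl carbon C7 carries its oxygen, the diazo carbon C2 and the methylene carbon C4: `O=[C:7]([CH:2]=[N+:3]=[N-:1])[CH2:4]Cc1cccc(Cl)c1>>[N:1]#[N:3].O=[C:7]=[CH:2][CH2:4]Cc1cccc(Cl)c1`. The step drawn here, read from left to right, is a Wolff rearrangement.

The reactant `[N-:1]=[N+:3]=[CH:2][C:7](=O)[CH2:4]Cc1cccc(Cl)c1` is a diazo ketone. C2 bears one hydrogen and is doubly bonded to N3 as drawn. N3 carries the formal positive charge, and N1, at the end of the diazo group, carries the formal negative charge. C4 bears two hydrogens and a second methylene group, and that group joins it to a benzene ring with a chlorine atom in the meta position. No bond of the ring, of the chlorine atom or of the second methylene group changes, and the carbon-oxygen double bond is drawn the same on both sides.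

Two bonds break. C2-N3 breaks, and N1 and N3 leave the organic skeleton as a separate molecule. C4-C7 breaks, and the methylene carbon is lost from the carbonyl carbon. One bond forms: C4-C2 is a new bond between the methylene carbon and the diazo carbon. Two further bonds change their order in the same step: C7-C2 rises to a double bond, and N3-N1 rises to a triple bond.

The products are dinitrogen, `N#N`, and the ketene `O=[C:7]=[CH:2][CH2:4]Cc1cccc(Cl)c1`, both without formal charges as drawn. New in the ketene is the unit in which C7 is doubly bonded to both oxygen and C2. C7 now bears those two partners alone, and C2 bears its hydrogen and C4.

In this class one molecule passes through the saddle point; level, geometries and harmonic frequencies: B3LYP-D3(BJ)/def2-SVP, gas phase; both barriers count from the reactant at its lowest located minimum. Zero-point energy is what a molecule's vibrations keep at absolute zero; a barrier takes in its change from starting point to saddle point. In electronic energy 44.3 kcal/mol, with zero-point energy 40.6 kcal/mol: this reaction's correction comes to -3.7 kcal/mol. Over 104 counted reactions of the class: a median of -3.6 kcal/mol, -3.9 kcal/mol to -3.3 kcal/mol for four in five. Taking 3.6 kcal/mol off the electronic barrier of each of these reactions gave the one with zero-point energy to within 0.3 kcal/mol in at least four cases in five: the margin to keep. Here: 40.7 kcal/mol with the median correction, 40.6 kcal/mol by the calculation: 0.1 kcal/mol apart, inside the margin. With the geometries unchanged, a better level, ωB97M-V/def2-TZVP, gives this step an electronic barrier of 34.3 kcal/mol.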